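On seeing the two structures, the forecaster pictured a group transfer in a single motion around four atoms. The drawn reaction, `O=[C:7](O)[NH2:9].C[C:5](N)=[CH2:3]>>C[C:5](N)([CH2:3][C:7](=O)O)[NH2:9]`, gives the frame for that thought. Partner A is `[NH2:9][C:7](=O)O`, which bears C7 and N9, and partner B is `[CH2:3]=[C:5](C)N`, which bears C3 and C5. As drawn, C7 is a carbonyl carbon that carries a hydroxyl group and the amino nitrogen N9. C3 is the methylene end of a carbon-carbon double bond, and C5 at its other end carries a methyl group and an amino group. In the product C3-C7 forms and C5-N9 forms, while C7-N9 breaks, and the double bond C5-C3 drops to a single bond. The four atoms C3, C7, N9 and C5 thus make up the ring of the transition state.

The forecaster reasoned that C3 would attack C7 as a nucleophile. It reasoned that the amino group on C5 should push electron density toward C3, and that the same group should steady the positive charge expected to build on C5. Against this help the forecaster argued that the hydroxyl group should leave C7 a poorer electrophile than an ordinary carbonyl carbon, and that N9 should be a reluctant leaving group. The forecaster also thought that the orbitals of the forming and breaking bonds would be poorly aligned in so small a ring. From these considerations the forecaster concluded that the push from the amino group would be insufficient to make the climb an easy one.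

For the geometry, the forecaster assumed that both partners would have to develop their polarity jointly. It reasoned that the two forming bonds should therefore be made to a like degree at the saddle point. The forecaster expected the new carbon-carbon contact to be the longer of the two, since it thought carbon-carbon bonds to be longer than carbon-nitrogen bonds in any case. For the position of the saddle point, the forecaster argued that two sigma bonds would be bought with one pi bond and one amide-like bond. The transition state should accordingly lie midway between the two ends of the path.

What does the calculation give for the ring? The optimized saddle point shows C3-C7 at 1.60 Å and C5-N9 at 2.10 Å and C7-N9 at 1.58 Å at the transition state. For reference, the calculation places C7-N9 at 1.35 Å at the reactant end of the path, and the new bonds end as C3-C7 at 1.51 Å at the product end of the path and C5-N9 at 1.47 Å. How far each bond has come is a matter of bond orders; the bond orders are of Wiberg's kind, in the IAO basis and the charges are IAO charges, at B3LYP-D3(BJ)/def2-SVP. By that measure, C3-C7 has covered 86% of the way to its product bond order at the transition state, whereas C5-N9 has covered 36% of the way to its product bond order. The two forming bonds are thus less evenly advanced than the forecaster expected. For the breaking bond, C7-N9 has covered 38% of the way to its product bond order. The calculation further gives a synchronicity of 0.69 at the transition state, and on average the three forming and breaking bonds stand at 53% of their change in bond order at the transition state. As to the course of events, along the path the bonds change in one stage, and along the path C5-N9 lags behind C3-C7.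

The direction of electron flow can be followed through the fragment charges: the calculation finds that partner B has given up 0.45 e of charge at the transition state. At the atoms, it gives 0.13 e on C5 at the reactant end of the path and 0.29 e on C5 at the transition state. The frontier orbitals of the separate partners point the same way, in that the gap from the HOMO of partner B to the LUMO of partner A at B3LYP-D3(BJ)/def2-SVP, 6.7 eV, is smaller than the gap from the HOMO of partner A to the LUMO of partner B at B3LYP-D3(BJ)/def2-SVP, 8.5 eV.

The height of the climb remains. Throughout, energies are given in electronic energy at M06-2X/def2-TZVP//B3LYP-D3(BJ)/def2-SVP in the gas phase, unless something else is named, and a barrier is counted from the complex of the two partners. The calculation gives a 48.2 kcal/mol barrier in electronic energy above the complex of the two partners at M06-2X/def2-TZVP//B3LYP-D3(BJ)/def2-SVP in the gas phase. Across the step it gives a reaction energy of -0.4 kcal/mol in electronic energy between the minima at the two ends of the path at M06-2X/def2-TZVP//B3LYP-D3(BJ)/def2-SVP in the gas phase.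

The verdicts can now be taken item by item. On the barrier: the blind forecast of 45.0 kcal/mol for the barrier in electronic energy above the complex of the two partners at M06-2X/def2-TZVP//B3LYP-D3(BJ)/def2-SVP in the gas phase came out 3.2 kcal/mol too low. On the carbon-carbon contact: the blind forecast of 2.10 Å for C3-C7 at the transition state came out 0.50 Å too long. On the carbon-nitrogen contact: the forecast of 2.00 Å for C5-N9 came out 0.10 Å too short, which counts as a hit. On the place of the saddle point along the path: the blind forecast that the transition state would be central holds: the saddle point is central.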